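Student: When this open chain folds into a three-membered ring and the formyl group moves over to oxygen, how high is the barrier, and what does the transition state look like?

Tutor: Let me begin with a forecaster who saw the drawings alone. The forecaster thought at once that the product would be much poorer in energy than the reactant. It reasoned that the urea carbonyl, supported by two nitrogen lone pairs, would be given up for a saturated ring carbon. It reasoned that the link between the enal and the neighbouring nitrogen would be lost as well. In the forecaster's view the formate ester gained in return would repay only part of that. The forecaster concluded that the transition state should therefore look like the product, with the new bonds expected to be well developed. The forecaster also judged the motion awkward, since the formyl group would have to swing over to oxygen while the ring carbon leans toward its new partner. It thought that the nitrogen lone pair could give no real help. The barrier was therefore expected to be very high. For the two new bonds the forecaster pictured partial bonds, and it expected the carbon-oxygen contact to be the tighter one relative to its final length.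

Now the structures themselves. The reactant is `C=[C:8](N[C:6](N)=[O:7])[CH:9]=O` and the product is `C=[C:8]1N[C:6]1(N)[O:7][CH:9]=O`. In the reactant a nitrogen joins C8 and C6. Between reactant and product C6-C8 forms, so a ring of three atoms closes with that nitrogen as its third member. The bond C8-C9 breaks, and C9-O7 forms, which puts the formyl group on the former carbonyl oxygen. The bond C6-O7 drops to a single bond. The four reacting atoms C6, O7, C9 and C8 make a ring of four at the saddle point.

The RGD1 data set gives the saddle point and the energies: electronic energies at B3LYP-D3/TZVP in the gas phase, each side as the set optimised it. Ours, on the set's geometries, are the bond orders (Wiberg, IAO basis) and the IAO charges, at B3LYP-D3(BJ)/def2-SVP. The set assigned the saddle point to this reaction with a trained classifier, and it reports no path followed from it at a DFT level.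

The geometry of the saddle point comes first, and the calculation gives lengths of 1.83 Å for C6-C8 and 1.55 Å for C9-O7 and 2.16 Å for C8-C9 at the transition state. For the bond orders it gives a C6-C8 bond order of 0.39, a C9-O7 bond order of 0.68 and a C8-C9 bond order of 0.30. The former carbonyl bond shows a C6-O7 bond order of 1.10. On the shares of change at the ring closure and at the formyl shift: C6-C8 has made 40% of its change in bond order, and C9-O7 has made 60% of its change in bond order. For the bond that breaks, C8-C9 has made 69% of its change in bond order. Comparing it with the ring closure, C8-C9 is further along than C6-C8 at the transition state. As an overall figure, on average the three forming and breaking bonds stand at 57% of their change in bond order at the transition state. The charges the calculation gives on the migrating carbon and its new partner are 0.36 e on C9 and -0.43 e on O7.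

Then the energies. The calculation gives a 96.5 kcal/mol barrier above the reactant. Beside it stands a reaction energy that comes to 53.7 kcal/mol. For the way back it gives a reverse barrier of 42.8 kcal/mol above the product.

That leaves the verdicts, item by item. On the energy: the blind forecast of 65.0 kcal/mol for the barrier came out 31.5 kcal/mol too low. On the character of the saddle point: the blind forecast that the transition state would be late does not hold: the saddle point is central. On the ring-closing bond: the blind forecast of 2.02 Å for C6-C8 at the transition state came out 0.19 Å too long. On the bond to oxygen: the forecast of 1.92 Å for C9-O7 came out 0.37 Å too long.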